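`CC[C:1](=[O:2])/[C:3](Cl)=[C:9](/C)[O:5][C:6](C)=O>>CC/[C:1]([O:2][C:6](C)=O)=[C:3](\Cl)[C:9](C)=[O:5]`

`CC[C:1](=[O:2])/[C:3](c1ccoc1)=[C:9](/C)[O:5][C:6](C)=O>>CC/[C:1]([O:2][C:6](C)=O)=[C:3](\c1ccoc1)[C:9](C)=[O:5]`

Each of the two reactions drawn here, read from left to right, is a 1,5-shift of an acyl group between the two oxygens of an enol ester of a 1,3-dicarbonyl compound.

Both reactions share one frame, and the chloro member and the 3-furyl member differ nowhere in it. In each reactant, C1 is a ketone carbon: it carries an ethyl group, is double-bonded to O2 and is joined to C3. C3 is double-bonded to C9, which carries a methyl group and O5. O5 bears an acetyl group through its carbonyl carbon, C6, and this makes each reactant an enol ester. In both reactions O2-C6 forms and O5-C6 breaks, and the acetyl group ends on O2. In the same step, C1-C3 rises to a double bond, C9-O5 rises to a double bond, O2-C1 drops to a single bond and C3-C9 drops to a single bond. The one group that is changed sits on C3: the chloro member has a chlorine atom there, and the 3-furyl member has a furan ring joined to C3 through a ring carbon. C3 is bonded directly to C1 and C9, the two carbons that bear O2 and O5, and it forms no bond to oxygen and breaks none. The bond from C3 to the changed group stays intact in both reactions. Each product is again an enol ester: C1 carries the ethyl group and the acetylated O2 and is double-bonded to C3, which keeps its chlorine atom or furan ring, while C9 is now a ketone carbon bearing the methyl group and O5.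

Both members' barriers are counted from the reactant at its lowest located minimum; no structure is optimised anew for the other kind of energy: geometries and harmonic frequencies are those of B3LYP-D3(BJ)/def2-SVP; no lower barrier is named where the two lie within 1.0 kcal/mol; the level and the medium stay the same throughout: B3LYP-D3(BJ)/def2-SVP, in the gas phase; a free energy here means 298.15 K and an ideal gas at 1 atm for every molecule. The chloro member comes to a barrier of 12.9 kcal/mol in electronic energy, the 3-furyl member to one of 12.2 kcal/mol, a gap of 0.7 kcal/mol: too close to call. In free energy, the chloro member has a barrier of 14.4 kcal/mol and the 3-furyl member one of 13.2 kcal/mol, a gap of 1.2 kcal/mol with the 3-furyl member as the lower. The change from electronic energy to free energy moves the chloro member's barrier by +1.5 kcal/mol and the 3-furyl member's by +1.0 kcal/mol; the 3-furyl member's barrier less the chloro member's makes a gap of -0.7 kcal/mol before the change and of -1.2 kcal/mol after, a move of 0.5 kcal/mol. Across 311 counted pairs of 235 reactions in this class, the same change of the kind of energy moves a barrier by 0.6 kcal/mol in the median and a pair's gap by 0.4 kcal/mol, sizes without sign; eight of ten gaps move by 0.7 kcal/mol or less; where the gap is called in electronic energy, in 175 pairs, the order holds in free energy in 148, turns in none and is too close to call in 27; this pair is among those counted. If a further pair of this class is in question, the gap in free energy is estimated as the gap in electronic energy, plus or minus 0.7 kcal/mol in eight cases of ten; a barrier by itself moves by 0.6 kcal/mol in the median, more than a gap (0.4 kcal/mol) but less than twice as far; how true the harmonic treatment is lies outside these numbers. The gap of this pair moves by 0.5 kcal/mol, which lies within the 0.7 kcal/mol of eight in ten; too close to call in electronic energy, the pair's order is called in free energy: the 3-furyl member has the lower barrier.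

How often such an estimate holds was counted on some computed cases of the class; for further cases it may hold less often.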